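Let us put the whole step on the board and begin with the bonds it has to make: `CC[N+:7](=[CH2:6])[O-:8].CN(C)[C:5]#[C:3]C>>CC[N:7]1[CH2:6][C:5](N(C)C)=[C:3](C)[O:8]1`. Two bonds form, C6-C5 and O8-C3, and as drawn no bond breaks outright. C6-N7 drops to a single bond. C5-C3, a triple bond on the left, drops to a double bond on the right. As drawn, from left to right, this step is a 1,3-dipolar cycloaddition of a nitrone to an alkyne. We count round the product and find a ring of five atoms: N7, C6, C5, C3 and O8, with the ethyl group on N7, the dimethylamino group on C5 and the methyl group on C3. At the saddle point the reacting atoms form a ring of five atoms.

Our geometries, the saddle point and the minima on both sides, all come from B3LYP-D3(BJ)/def2-SVP, and every other level we try today is a single point on those structures. That leaves two questions on the board. How high is this saddle point at the level of the geometries? And what becomes of the barrier when we keep the structures and change the level? Let us fix our terms: read every energy as electronic energy at B3LYP-D3(BJ)/def2-SVP in the gas phase unless the sentence names something else, and every barrier as measured from the complex of the two partners. The calculation finds a barrier of 18.4 kcal/mol at B3LYP-D3(BJ)/def2-SVP in the gas phase, in electronic energy, above the complex of the two partners. For the whole step it has a reaction energy of -39.6 kcal/mol at B3LYP-D3(BJ)/def2-SVP in the gas phase, in electronic energy, between the minima at the two ends of the path.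

Now we leave the structures alone and take the levels one at a time. What does a second basis set give? Here we write down a barrier of 17.3 kcal/mol at B3LYP-D3(BJ)/6-31G(d)//B3LYP-D3(BJ)/def2-SVP in the gas phase, in electronic energy, above the complex of the two partners. Next to it goes a reaction energy of -42.3 kcal/mol at B3LYP-D3(BJ)/6-31G(d)//B3LYP-D3(BJ)/def2-SVP in the gas phase, in electronic energy, between the minima at the two ends of the path. In electronic energy in the gas phase, the change from B3LYP-D3(BJ)/def2-SVP to B3LYP-D3(BJ)/6-31G(d)//B3LYP-D3(BJ)/def2-SVP lowers the barrier, counted from the complex of the two partners, by 1.1 kcal/mol.

With that basis set kept, what does B3LYP/6-31G(d) give? This time the calculation arrives at a barrier of 20.4 kcal/mol at B3LYP/6-31G(d)//B3LYP-D3(BJ)/def2-SVP in the gas phase, in electronic energy, above the complex of the two partners. The whole step comes to a reaction energy of -38.8 kcal/mol at B3LYP/6-31G(d)//B3LYP-D3(BJ)/def2-SVP in the gas phase, in electronic energy, between the minima at the two ends of the path. In electronic energy in the gas phase, the change from B3LYP-D3(BJ)/def2-SVP to B3LYP/6-31G(d)//B3LYP-D3(BJ)/def2-SVP raises the barrier, counted from the complex of the two partners, by 2.0 kcal/mol.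

A last level remains. What does ωB97X-D/def2-SVP give, on the basis set of our geometries? On the board goes a barrier of 21.0 kcal/mol at ωB97X-D/def2-SVP//B3LYP-D3(BJ)/def2-SVP in the gas phase, in electronic energy, above the complex of the two partners. Beside it we write a reaction energy of -45.5 kcal/mol at ωB97X-D/def2-SVP//B3LYP-D3(BJ)/def2-SVP in the gas phase, in electronic energy, between the minima at the two ends of the path. In electronic energy in the gas phase, the change from B3LYP-D3(BJ)/def2-SVP to ωB97X-D/def2-SVP//B3LYP-D3(BJ)/def2-SVP raises the barrier, counted from the complex of the two partners, by 2.6 kcal/mol.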